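Looking at `O=C1CC[N+:9](=[CH2:8])[N-:4]1.c1cc(C[C:2]#[CH:5])co1>>O=C1CC[N:9]2[CH2:8][CH:5]=[C:2](Cc3ccoc3)[N:4]12`, the forecaster thought that the alkyne would be a poor partner. The step drawn here, read from left to right, is a 1,3-dipolar cycloaddition of an azomethine imine to an alkyne. Partner A is `[CH2:8]=[N+:9]1CCC(=O)[N-:4]1`, which bears N4, C8 and N9, and partner B is `[CH:5]#[C:2]Cc1ccoc1`, which bears C2 and C5.

Before any estimate, what does the drawing settle by itself? Partner A is a five-membered ring with a carbonyl group in it. In that ring N9 bears the formal plus charge and N4 the formal minus charge, and N9 is double-bonded to the methylene end, C8. Partner B is a terminal alkyne: C5 carries a hydrogen, and C2 carries the methylene group that links it to a furan ring. Two bonds form, C8-C5 and N4-C2. C8-N9 drops to a single bond, and C5-C2 is drawn triple on the left and double on the right. The product is drawn with two fused five-membered rings.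

How could anyone judge the climb from this alone? The forecaster reasoned that the rigid triple bond should pay an energy price for bending toward the product geometry. It reasoned that partner A should be a fairly reactive dipole. The forecaster expected a strongly exothermic step because a ring and a carbon-carbon double bond would be gained. The forecaster concluded that the transition state should be early and that C8-C5 and N4-C2 should both still be long. Weighing the poor alkyne against the reactive dipole, the forecaster inferred a height for the barrier.

Each of those claims needs checking, and the geometry comes first. Does a single saddle point connect the two sides? The optimised structure has a single imaginary frequency of 403i cm-1, and along the path the bonds change in one stage. How far apart do the reacting atoms stand there? Take the carbon-carbon contact: the saddle point has C8-C5 measuring 2.13 Å at the transition state. The forecast of 2.20 Å for C8-C5 proved 0.07 Å too long, which counts as a hit. Now the carbon-nitrogen contact, where the same structure has N4-C2 measuring 2.39 Å. The forecast of 2.36 Å for N4-C2 proved 0.03 Å too short, which counts as a hit.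

A distance needs its end point for comparison. Against these stand C8-C5 measuring 1.51 Å at the product end of the path and N4-C2 measuring 1.40 Å. Yet how much bonding lies behind such distances? Lengths cannot answer that, so a second measure is needed. By bond order is meant the Wiberg bond order in the IAO basis, by charge the IAO charge, at B3LYP-D3(BJ)/def2-SVP. The saddle point carries a C8-C5 bond order of 0.37 at the transition state and an N4-C2 bond order of 0.22. The two bonds already present in the partners carry a C8-N9 bond order of 1.38 and a C5-C2 bond order of 2.50. How far has each new bond come? C8-C5 has covered 37% of the way to its product bond order, and N4-C2 has covered 20% of the way to its product bond order. On average the two forming bonds stand at 28% of their change in bond order. As to where on the path the saddle point sits, the blind forecast that the transition state would be early holds: the transition state is early.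

What does reaching this structure cost? Any energy needs a stated footing. The level is ωB97M-V/def2-TZVP//B3LYP-D3(BJ)/def2-SVP in the gas phase, the energies are given in electronic energy and a barrier is counted from the separated molecules, unless something else is named. Bending partner A to its saddle-point shape takes an electronic distortion energy of partner A of 12.4 kcal/mol at B3LYP-D3(BJ)/def2-SVP in the gas phase. Partner B takes an electronic distortion energy of partner B of 10.7 kcal/mol at B3LYP-D3(BJ)/def2-SVP in the gas phase. Against these costs stands an electronic interaction energy of -21.2 kcal/mol between the two distorted partners at the transition state at B3LYP-D3(BJ)/def2-SVP in the gas phase. Which pair of frontier orbitals lies closer? The gap from the HOMO of partner A to the LUMO of partner B at B3LYP-D3(BJ)/def2-SVP, 6.4 eV, is larger than the gap from the HOMO of partner B to the LUMO of partner A at B3LYP-D3(BJ)/def2-SVP, 4.7 eV.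

What separates the two ends of the path? The calculation puts the overall change at a reaction energy of -61.4 kcal/mol between the separate, relaxed molecules of the two sides, in electronic energy at ωB97M-V/def2-TZVP//B3LYP-D3(BJ)/def2-SVP in the gas phase. That leaves the height of the climb itself, the one figure that no drawing can supply. The computed answer is a barrier of 7.1 kcal/mol above the separated molecules, in electronic energy at ωB97M-V/def2-TZVP//B3LYP-D3(BJ)/def2-SVP in the gas phase. The blind forecast of 18.0 kcal/mol for the barrier in electronic energy above the separated molecules at ωB97M-V/def2-TZVP//B3LYP-D3(BJ)/def2-SVP in the gas phase proved 10.9 kcal/mol too high.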